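For the step `N#CC[N:6]=[N+:9]=[N-:7].CC(=O)c1ccc([C:2]#[C:4]C)cc1>>CC(=O)c1ccc(-[c:2]2[n:7][n:9][n:6](CC#N)[c:4]2C)cc1`, which bonds change, what sits at the reacting atoms, what barrier do two kinds of calculation give, and where does this step stand among its class?

Two bonds have to be made, N6-C4 and N7-C2, and the carbon-carbon triple bond C4-C2 of the alkyne has to become a ring bond. As drawn, from left to right, this step is a 1,3-dipolar cycloaddition of an azide to an alkyne. The azide is a chain of three nitrogen atoms, N6, N9 and N7, drawn with a formal positive charge on the central N9 and a formal negative charge on the terminal N7. N6, the other end of the chain, is the nitrogen that carries the substituent: a methylene group bearing a cyano group. The alkyne is internal, with both of its carbons substituted. C2 bears a benzene ring, and that ring carries an acetyl group para to C2; C4 bears a methyl group. As drawn, the aryl carbon C2 meets the charged terminus N7, and the methyl-bearing C4 meets the substituted nitrogen N6. The product is a triazole: a new five-membered ring of C2, C4, N6, N9 and N7, in which N7 and N9 carry no substituent, while C2, C4 and N6 each bear the group named above, and the formal charges of the azide are gone.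

On geometries from B3LYP-D3(BJ)/def2-SVP throughout: electronic energies in the gas phase, with barriers from the complex of the two partners. This step's barrier is 22.0 kcal/mol at B3LYP-D3(BJ)/def2-SVP and 23.5 kcal/mol at B3LYP-D3(BJ)/def2-TZVP: it moves by +1.5 kcal/mol. The 93 steps of its class computed alike show +1.9 kcal/mol in the median for that change, eight of ten between +1.3 kcal/mol and +2.4 kcal/mol: this step lies inside that span. The B3LYP-D3(BJ)/def2-TZVP barrier of a next step computed alike is estimated from its B3LYP-D3(BJ)/def2-SVP barrier by adding the class's median, and 0.6 kcal/mol is the allowance: in the class itself that held for eight of ten or more of the steps. Left as they are, this step's two barriers are 1.5 kcal/mol apart; the median puts the sum at 23.9 kcal/mol, a distance of 0.4 kcal/mol: within the allowance. This step is itself among the 93 steps counted.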